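`C[C:1]1=[CH:5][C:6](=O)[C@@H:8]1c1ccco1`

Which bonds change when this four-membered ring opens, where on the path does the transition state lie, and how high is the barrier? C8 carries the furyl group and one hydrogen, C1 beside it carries the methyl group, C6 carries the carbonyl oxygen, and C5 carries one hydrogen. The ring consists of C1, C5, C6 and C8, with a double bond between C1 and C5. The step as drawn is `C[C:1]1=[CH:5][C:6](=O)[C@@H:8]1c1ccco1>>C/[C:1]([CH:5]=[C:6]=O)=[CH:8]/c1ccco1`.

As drawn, from left to right, this step is an electrocyclic ring opening of a cyclobutenone to a vinylketene.

C6-C8 breaks. C1-C5 drops to a single bond, while C6-C5 and C1-C8 each rise to a double bond. The product keeps the methyl group on C1 and the furyl group on C8, and these two carbons now share a double bond.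

From the structures one would expect the cost of breaking a ring single bond to make up the bulk of the barrier. The furyl group on C8 should stabilise the partial radical or cationic character developing at that carbon. Against this, the forecaster expected a penalty from the furyl group rotating inward, toward the forming ketene. The forecaster inferred a value for the barrier by balancing these terms. Extended conjugation from the furyl group through to the ketene should make the reaction strongly downhill, and that should pull the transition state toward the reactant side. The forecaster judged that the forming bonds would already be partly developed while the breaking bond would be only moderately stretched, and it concluded that the transition state would be central. With a single bond breaking and the bond orders shifting synchronously, the path should be one smooth stage.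

Now to the path itself. Unless something else is named, an energy here is an electronic energy at B3LYP-D3(BJ)/def2-SVP in the gas phase, and a barrier is counted from the minimum at the reactant end of the path. Bond orders are Wiberg bond orders in the IAO basis.

Take C6-C8: 27% into the stretch of the path in which the bonds change, the electronic energy at B3LYP-D3(BJ)/def2-SVP in the gas phase stands at 18.2 kcal/mol above the minimum at the reactant end of the path; C6-C8 is 1.89 Å long (bond order 0.66).

Where does the transition state lie? The transition state comes at 57% of the stretch of the path in which the bonds change. The blind forecast that the transition state would be central does not hold: judged by how far the bond changes have come, the transition state is late.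

How high is the saddle point? The calculation finds a 25.6 kcal/mol barrier in electronic energy above the minimum at the reactant end of the path at B3LYP-D3(BJ)/def2-SVP in the gas phase. The second level gives a 29.6 kcal/mol barrier in electronic energy above the minimum at the reactant end of the path at ωB97M-V/def2-TZVP//B3LYP-D3(BJ)/def2-SVP in the gas phase. On the height of the climb, the blind forecast of 30.0 kcal/mol for the barrier in electronic energy above the minimum at the reactant end of the path at B3LYP-D3(BJ)/def2-SVP in the gas phase lies 4.4 kcal/mol over the calculated value.

And the shape of the path? The blind forecast that the path would run in one stage holds: the path has a single stage.

Back to C6-C8: 94% into the stretch of the path in which the bonds change, the electronic energy at B3LYP-D3(BJ)/def2-SVP in the gas phase stands at 16.8 kcal/mol above the minimum at the reactant end of the path; C6-C8 is 2.49 Å long (bond order 0.11).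

The point at 94% of that stretch is not the path's end: its energy stands 23.2 kcal/mol above the minimum at the product end of the path. The step has a reaction energy of -6.4 kcal/mol in electronic energy between the minima at the two ends of the path at B3LYP-D3(BJ)/def2-SVP in the gas phase.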